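We start with what the forecaster thought on seeing these structures. Here is the step on the board: `C[C:7]([CH:6]=[CH2:1])=[CH2:5].C/[N:2]=[CH:9]/C1OCCO1>>C[C:7]1=[CH:6][CH2:1][C@H:9](C2OCCO2)[N:2](C)[CH2:5]1`. The step drawn here, read from left to right, is a hetero-Diels-Alder reaction of a diene with a heterodienophile. Partner A is `[CH2:1]=[CH:6][C:7](=[CH2:5])C`, which bears C1, C5, C6 and C7, and partner B is `C/[N:2]=[CH:9]/C1OCCO1`, which bears N2 and C9.

Let us read the drawing slowly. C7 carries a methyl group, N2 carries another, and C9 carries the ring with two oxygens. Two bonds form, C1-C9 and C5-N2, and they close a six-membered ring holding one nitrogen. C6-C7 rises to a double bond, while C1-C6, C7-C5 and C9-N2 each drop to a single bond.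

The forecaster reasoned that both new bonds would form in one step, but unevenly. It thought that C9 would be the electrophilic end of the carbon-nitrogen double bond. It reasoned that C1 would be the nucleophilic end of the diene, since the methyl group on C7 should push electron density toward that far terminus, but this premise is probably mistaken, as such a methyl group usually makes the near terminus, here C5, the nucleophilic end. The forecaster concluded that C1-C9 would be decidedly more advanced at the transition state. It argued that the nitrogen lone pair would repel the pi cloud of the diene until the geometry tightened, so C5-N2 should stay the longer of the two. The forecaster judged the carbon-nitrogen double bond to be unactivated, with only a methyl group on nitrogen and a mild pull at best from the acetal on C9. It concluded that no activation would lower the barrier. The forecaster pictured both bonds still distant from their final lengths and the diene only partly rehybridized, and it concluded that the transition state would be central.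

Now we turn to the computed path. The path runs in one stage. At its saddle point the reacting atoms form a ring of six atoms, in the endo arrangement.

We take the forming bonds one at a time. The optimised structure has a C1-C9 distance of 2.11 Å at the transition state. The forecast of 2.15 Å for C1-C9 came out 0.04 Å too long, which counts as a hit. For the other forming bond it has a C5-N2 distance of 2.16 Å. The forecast of 2.40 Å for C5-N2 came out 0.24 Å too long. For scale, the path ends with a C1-C9 distance of 1.54 Å at the product end of the path and a C5-N2 distance of 1.46 Å.

Next we ask how high the climb is. The level is ωB97M-V/def2-TZVP//B3LYP-D3(BJ)/def2-SVP in the gas phase, the energies are given in enthalpy and a barrier is counted from the separated molecules, unless something else is named. As a first mark on the board we write an 18.1 kcal/mol barrier in electronic energy above the separated molecules at B3LYP-D3(BJ)/def2-SVP in the gas phase. Beside it we write a 27.2 kcal/mol barrier in enthalpy above the separated molecules at ωB97M-V/def2-TZVP//B3LYP-D3(BJ)/def2-SVP in the gas phase. The blind forecast of 26.0 kcal/mol for the barrier in enthalpy above the separated molecules at ωB97M-V/def2-TZVP//B3LYP-D3(BJ)/def2-SVP in the gas phase came out 1.2 kcal/mol too low, which counts as a hit.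

What does reaching that point cost each partner? The electronic distortion energy of partner A at B3LYP-D3(BJ)/def2-SVP in the gas phase, 24.7 kcal/mol, is larger than that of partner B, 12.9 kcal/mol. Against that cost stands an electronic interaction energy of -19.6 kcal/mol between the two distorted partners at the transition state at B3LYP-D3(BJ)/def2-SVP in the gas phase. On the orbitals, the gap from the HOMO of partner A to the LUMO of partner B at B3LYP-D3(BJ)/def2-SVP, 5.9 eV, and the gap from the HOMO of partner B to the LUMO of partner A at B3LYP-D3(BJ)/def2-SVP, 6.0 eV, are about the same. The whole step comes with a reaction energy of -31.1 kcal/mol in enthalpy between the separate, relaxed molecules of the two sides at ωB97M-V/def2-TZVP//B3LYP-D3(BJ)/def2-SVP in the gas phase.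

One convention goes on the board before the last question. The bond orders are of Wiberg's kind, in the IAO basis and the charges are IAO charges, at B3LYP-D3(BJ)/def2-SVP. The forming bonds show a C1-C9 bond order of 0.42 at the transition state and a C5-N2 bond order of 0.37. Within partner A we read a C6-C7 bond order of 1.37, a C1-C6 bond order of 1.45 and a C7-C5 bond order of 1.47. Partner B has a C9-N2 bond order of 1.47. C1-C9 stands at 43% of its change in bond order, and C5-N2 stands at 37% of its change in bond order. On average the two forming bonds stand at 40% of their change in bond order. The forming pair gives a synchronicity of 0.93 at the transition state. The blind forecast that the transition state would be central does not hold: the transition state is early.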